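What sits on the reacting atoms as drawn? In `COC(=O)[N-:1][N+:3](C)=[CH2:6]` the methylene end C6 is bonded to N3, which carries a methyl group, and N1 carries the ester group. In `C/[CH:4]=[CH:8]\OC(F)(F)F` C4 carries a methyl group and C8 carries the trifluoromethoxy group. The change as drawn is `COC(=O)[N-:1][N+:3](C)=[CH2:6].C/[CH:4]=[CH:8]\OC(F)(F)F>>COC(=O)[N:1]1[N:3](C)[CH2:6][C@H:8](OC(F)(F)F)[C@@H:4]1C`. As drawn, from left to right, this step is a 1,3-dipolar cycloaddition of an azomethine imine to an alkene. The new bonds are C6-C8 and N1-C4, while C6-N3 drops to a single bond and C8-C4 drops to a single bond.

What could one foretell from this alone? The forecaster reasoned that the ester group on N1 would delocalize the negative charge. That should raise the barrier and make the step give off less energy. The forecaster thought that the trifluoromethoxy group would be a weaker donor than an alkoxy group. The forecaster concluded that two new sigma bonds should repay the loss of the alkene's pi bond.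

One convention comes before any number: unless the sentence names something else, read every energy as electronic energy at ωB97M-V/def2-TZVP on geometries from B3LYP-D3(BJ)/def2-SVP in the gas phase and every barrier as measured from the separated molecules. How high, then, is the saddle point? The calculation places it at a barrier of 6.6 kcal/mol above the separated molecules, in electronic energy at ωB97M-V/def2-TZVP//B3LYP-D3(BJ)/def2-SVP in the gas phase. On the height of the climb, the blind forecast of 18.0 kcal/mol for the barrier in electronic energy above the separated molecules at ωB97M-V/def2-TZVP//B3LYP-D3(BJ)/def2-SVP in the gas phase was 11.4 kcal/mol too high.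

Is a bare electronic energy enough? Zero-point energy is the energy of vibration that a molecule keeps even in its lowest state. Including it yields a barrier of 7.8 kcal/mol above the separated molecules, in electronic energy with zero-point energy at ωB97M-V/def2-TZVP//B3LYP-D3(BJ)/def2-SVP in the gas phase. Enthalpy comes next, with a barrier of 7.4 kcal/mol above the separated molecules, in enthalpy at ωB97M-V/def2-TZVP//B3LYP-D3(BJ)/def2-SVP in the gas phase. What does free energy say? Its count stands at a barrier of 21.6 kcal/mol above the separated molecules, in free energy (harmonic, 1 atm) at ωB97M-V/def2-TZVP//B3LYP-D3(BJ)/def2-SVP in the gas phase. Going from electronic energy to free energy (harmonic, 1 atm) at B3LYP-D3(BJ)/def2-SVP in the gas phase raises the barrier, counted from the separated molecules, by 15.0 kcal/mol. How much hangs on the low modes? Their treatment after Grimme leaves a barrier of 22.1 kcal/mol above the separated molecules, in free energy (low modes after Grimme, 1 atm) at ωB97M-V/def2-TZVP//B3LYP-D3(BJ)/def2-SVP in the gas phase. And the standard state? The harmonic treatment then has a barrier of 19.7 kcal/mol above the separated molecules, in free energy (harmonic, 1 M) at ωB97M-V/def2-TZVP//B3LYP-D3(BJ)/def2-SVP in the gas phase. The treatment after Grimme has a barrier of 20.2 kcal/mol above the separated molecules, in free energy (low modes after Grimme, 1 M) at ωB97M-V/def2-TZVP//B3LYP-D3(BJ)/def2-SVP in the gas phase.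

From where should the count start? The complex of the two partners offers a second zero, and it yields a barrier of 12.8 kcal/mol above the complex of the two partners, in electronic energy at ωB97M-V/def2-TZVP//B3LYP-D3(BJ)/def2-SVP in the gas phase. The same zero in free energy gives a barrier of 17.6 kcal/mol above the complex of the two partners, in free energy (harmonic, 1 atm) at ωB97M-V/def2-TZVP//B3LYP-D3(BJ)/def2-SVP in the gas phase. How far apart do the two zeros lie? Counted from the complex of the two partners the barrier in electronic energy at B3LYP-D3(BJ)/def2-SVP in the gas phase is 8.1 kcal/mol higher than counted from the separated molecules. One caution: in a basis of this size each partner borrows the other's basis functions once the two are close, which lowers the complex and the transition state by a few kcal/mol against the separated molecules (basis-set superposition).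

Where does the step lead? The step has a reaction energy that comes to -44.4 kcal/mol between the minima at the two ends of the path, in electronic energy at ωB97M-V/def2-TZVP//B3LYP-D3(BJ)/def2-SVP in the gas phase. The geometry level reports a reaction energy that comes to -40.7 kcal/mol between the minima at the two ends of the path, in electronic energy at B3LYP-D3(BJ)/def2-SVP in the gas phase. The partners show a reaction energy that comes to -52.2 kcal/mol between the separate, relaxed molecules of the two sides, in electronic energy at ωB97M-V/def2-TZVP//B3LYP-D3(BJ)/def2-SVP in the gas phase. The blind forecast of -32.0 kcal/mol for the reaction energy in electronic energy between the separate, relaxed molecules of the two sides at ωB97M-V/def2-TZVP//B3LYP-D3(BJ)/def2-SVP in the gas phase was 20.2 kcal/mol too high.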